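Bonds to make and break, read from `CCC(=O)c1cc(C)[n:4][c:1]([N:9]=[N+:6]=[N-:7])c1>>CCC(=O)c1cc(C)[n:4]2[c:1](c1)[n:9][n:6][n:7]2`: N4-N7 forms, joining the ring nitrogen to the terminal nitrogen of the azide, and that is the one new bond as drawn. Nothing is drawn as breaking. C1-N9 gains double-bond character, and N6-N7 gives up some of its multiple-bond character.

The step drawn here, read from left to right, is an azide-tetrazole ring closure.

Reading the right-hand side, N4, C1, N9, N6 and N7 make up a five-membered ring, and it shares C1 and N4 with the six-membered ring. The methyl group and the propanoyl group are drawn alike on both sides.

Open questions for later reference. How high is the saddle point between these two minima? Do the two ends of the path lie close in energy, and which end lies lower? How far does each number differ from one level to another?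

The saddle point and the minima on both sides were optimised at B3LYP-D3(BJ)/def2-SVP, in the gas phase. Every other level here is a single point on those structures. What follows is electronic energy at B3LYP-D3(BJ)/def2-SVP in the gas phase, with each barrier counted from the minimum at the reactant end of the path, wherever nothing else is named.

The climb from the azide comes out as a 19.7 kcal/mol barrier above the minimum at the reactant end of the path, in electronic energy at B3LYP-D3(BJ)/def2-SVP in the gas phase. Between the azide and the fused ring, the calculation finds a reaction energy that comes to -1.6 kcal/mol between the minima at the two ends of the path, in electronic energy at B3LYP-D3(BJ)/def2-SVP in the gas phase.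

Now the single points, one functional after another and one basis set after another. The first single point uses the basis set of the optimisation. It brings a 20.5 kcal/mol barrier above the minimum at the reactant end of the path, in electronic energy at B3LYP/def2-SVP//B3LYP-D3(BJ)/def2-SVP in the gas phase. For the two minima there is a reaction energy that comes to -0.5 kcal/mol between the minima at the two ends of the path, in electronic energy at B3LYP/def2-SVP//B3LYP-D3(BJ)/def2-SVP in the gas phase. From B3LYP-D3(BJ)/def2-SVP to B3LYP/def2-SVP//B3LYP-D3(BJ)/def2-SVP the barrier, counted from the minimum at the reactant end of the path, moves by 0.8 kcal/mol: the two values count as about the same; both barriers are in electronic energy in the gas phase.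

Next the basis set changes, with the functional kept from that last single point. This one has a 17.8 kcal/mol barrier above the minimum at the reactant end of the path, in electronic energy at B3LYP/6-31G(d)//B3LYP-D3(BJ)/def2-SVP in the gas phase. Its two minima give a reaction energy that comes to -3.8 kcal/mol between the minima at the two ends of the path, in electronic energy at B3LYP/6-31G(d)//B3LYP-D3(BJ)/def2-SVP in the gas phase. From B3LYP-D3(BJ)/def2-SVP to B3LYP/6-31G(d)//B3LYP-D3(BJ)/def2-SVP the barrier, counted from the minimum at the reactant end of the path, falls by 1.9 kcal/mol; both barriers are in electronic energy in the gas phase.

The remaining two single points share a second functional and differ in basis set. The first of them carries a 20.3 kcal/mol barrier above the minimum at the reactant end of the path, in electronic energy at ωB97X-D/6-311+G(d,p)//B3LYP-D3(BJ)/def2-SVP in the gas phase. Its minima give a reaction energy that comes to -5.6 kcal/mol between the minima at the two ends of the path, in electronic energy at ωB97X-D/6-311+G(d,p)//B3LYP-D3(BJ)/def2-SVP in the gas phase. From B3LYP-D3(BJ)/def2-SVP to ωB97X-D/6-311+G(d,p)//B3LYP-D3(BJ)/def2-SVP the barrier, counted from the minimum at the reactant end of the path, moves by 0.6 kcal/mol: the two values count as about the same; both barriers are in electronic energy in the gas phase.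

The last single point carries a 21.2 kcal/mol barrier above the minimum at the reactant end of the path, in electronic energy at ωB97X-D/def2-TZVP//B3LYP-D3(BJ)/def2-SVP in the gas phase. Its minima give a reaction energy that comes to -5.4 kcal/mol between the minima at the two ends of the path, in electronic energy at ωB97X-D/def2-TZVP//B3LYP-D3(BJ)/def2-SVP in the gas phase. From B3LYP-D3(BJ)/def2-SVP to ωB97X-D/def2-TZVP//B3LYP-D3(BJ)/def2-SVP the barrier, counted from the minimum at the reactant end of the path, rises by 1.5 kcal/mol; both barriers are in electronic energy in the gas phase.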